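`Br[c:2]1[n:7][n:10][cH:11][n:5][n:3]1.CO[C:9]#[CH:4]>>CO[C:9]1=[CH:4][C@@H:11]2[N:10]=[N:7][C@@:2]1(Br)[N:3]=[N:5]2`

`FC(F)(F)c1ccc(-[c:2]2[n:7][n:10][cH:11][n:5][n:3]2)cc1.CO[C:9]#[CH:4]>>CO[C:9]1=[CH:4][C@@H:11]2[N:10]=[N:7][C@@:2]1(c1ccc(C(F)(F)F)cc1)[N:3]=[N:5]2`

The two reactions shown share their class: either one, taken from left to right as drawn, is a Diels-Alder reaction of an azine with an alkyne.

In the bromo member and the 4-(trifluoromethyl)phenyl member alike, the left-hand side holds one alkyne, with a methoxy group on C9 and a hydrogen on C4. Beside it stands a six-membered ring of four nitrogens and two carbons. Its atoms, in ring order, are C2, N7, N10, C11, N5 and N3, and C11 carries a hydrogen. The right-hand side of each reaction is a single molecule, in which C2 and C11 are linked by three bridges of two atoms each: C9 and C4, N7 and N10, N3 and N5.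

The right-hand side has two bonds that the left-hand side lacks: C2-C9 and C11-C4 form. No pair of atoms bonded on the left is parted on the right. C9-C4 is a triple bond on the left and a double bond on the right. C2-N3, C2-N7, N5-C11 and N10-C11 each drop to a single bond, and N3-N5 and N7-N10 each rise to a double bond.

The one group changed is the one on C2: a bromine atom in the bromo member, a 4-(trifluoromethyl)phenyl group in the 4-(trifluoromethyl)phenyl member. On both sides of each reaction it sits directly on C2, an atom whose bonds change.

The reaction energies compared come from the single level B3LYP-D3(BJ)/def2-SVP, for the gas phase; both reaction energies are defined alike: the difference between the separate, relaxed molecules of the two sides, with the left-hand side subtracted; which member has the lower, that is the more negative, reaction energy is said only for differences above 1.0 kcal/mol; neither kind of energy has structures of its own: structures and harmonic frequencies are those of B3LYP-D3(BJ)/def2-SVP; in the free energies the temperature is 298.15 K and each molecule is an ideal gas at 1 atm; where two molecules become one, the free motion of two is traded for vibration in one, and the entropy so lost puts the reaction energy in free energy above the electronic one. The bromo member has a reaction energy of -46.9 kcal/mol in electronic energy, the 4-(trifluoromethyl)phenyl member one of -44.1 kcal/mol: the bromo member is lower in reaction energy by 2.8 kcal/mol. The reaction energies in free energy are -29.8 kcal/mol (the bromo member) and -27.3 kcal/mol (the 4-(trifluoromethyl)phenyl member): the bromo member is lower in reaction energy by 2.5 kcal/mol. Subtracting the bromo member's reaction energy from the 4-(trifluoromethyl)phenyl member's gives the energy of a formal exchange: the 4-(trifluoromethyl)phenyl member's reaction forwards, the bromo member's backwards. On going from electronic energy to free energy the reaction energy of the bromo member shifts by +17.1 kcal/mol, the one of the 4-(trifluoromethyl)phenyl member by +16.8 kcal/mol; the difference was +2.8 kcal/mol and becomes +2.5 kcal/mol: a change of 0.3 kcal/mol. The count for this class covers 100 pairs built from 84 reactions: by size, reaction energies shift by 16.9 kcal/mol in the median and differences change by 1.0 kcal/mol; eight in ten differences change by no more than 1.6 kcal/mol; of 82 pairs with a lower member in electronic energy, that member is still the lower in free energy in 77, the other one in none, and the call is too close in 5; the pairs counted for the class include this pair. If a further pair from the class is to be judged, take the difference as it stands in electronic energy and use that value in free energy: eight pairs out of ten stay within 1.6 kcal/mol; the lower member stays the lower in 77 of 82 pairs that can be ranked; a difference changes by 1.0 kcal/mol in the median, a reaction energy on its own shifts by 16.9 kcal/mol: at least twice as much; the accuracy of the harmonic treatment is not what these counts test. The rule, applied to this pair, misses by 0.3 kcal/mol, within the 1.6 kcal/mol allowed; the bromo member stays the lower member, in electronic energy and in free energy.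

How often such an estimate holds was counted on some computed cases of the class; for further cases it may hold less often.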